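Start with what is on the page, the ether `CO[Si](OC)(OC)/[CH:5]=[CH:2]\[O:9][CH2:6][CH:8]=[CH2:7]`. C5 carries a trimethoxysilyl group and one hydrogen, and a double bond joins it to C2. C2 carries one hydrogen and the ether oxygen O9. The silyl group and O9 stand on the same side of that double bond. O9 is bonded to the methylene carbon C6, then comes C8, and the chain ends in the terminal methylene C7. Hydrogen is the only thing on C6, C8 and C7, so the silyl group is the one substituent near the reacting atoms apart from the oxygen in the chain.

This is a Claisen rearrangement, drawn with its labels as `CO[Si](OC)(OC)/[CH:5]=[CH:2]\[O:9][CH2:6][CH:8]=[CH2:7]>>CO[Si](OC)(OC)[C@@H:5]([CH2:7][CH:8]=[CH2:6])[CH:2]=[O:9]`. C5-C7 forms and O9-C6 breaks. C2-O9 rises to a double bond and C5-C2 drops to a single bond. At the far end, C6-C8 rises to a double bond and C8-C7 drops to a single bond. The result is an aldehyde, and C5 becomes a stereocentre bearing the silyl group, the aldehyde carbon and the new allyl chain.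

Both routes start from the same ether and change the same bonds. The reacting atoms C5, C2, O9, C6, C8 and C7 form a ring of six atoms, and the routes go by the shape of that ring at the saddle point. On the boat path these atoms lie roughly as in the boat form of cyclohexane, and the product is `[CH2:6]=[CH:8][CH2:7][C@@H:5]([CH:2]=[O:9])[Si](OC)(OC)OC`. On the chair path they lie roughly as in the chair form, and the product is `[CH2:6]=[CH:8][CH2:7][C@H:5]([CH:2]=[O:9])[Si](OC)(OC)OC`. The two products as drawn are mirror images, but the ether is achiral, so each path gives both enantiomers equally.

From the structures alone, the forecaster expected that the chair path would have the lower barrier. The forecaster reasoned that a chair would keep the two partial pi systems staggered, and that a boat would force eclipsing between C2 and C8. The forecaster judged that the silyl group on C5 would project outward from the ring in both shapes and would do little to tell them apart. The forecaster thought that the ordinary chair and boat difference should then decide the matter, trimmed by the bare allyl end and the flexible silyl group. From that reasoning the forecaster guessed a figure for the gap.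

The setting, unless another is named: electronic energy, ωB97M-V/def2-TZVP//B3LYP-D3(BJ)/def2-SVP, the gas phase, with a barrier measured from the reactant at its lowest located minimum. As for the order of the two barriers, the blind forecast that the chair path would have the lower barrier holds: the barrier in electronic energy above the reactant at its lowest located minimum at ωB97M-V/def2-TZVP//B3LYP-D3(BJ)/def2-SVP in the gas phase on the boat path, 35.9 kcal/mol, is higher than that on the chair path, 31.7 kcal/mol. The blind forecast of 5.0 kcal/mol for the gap by which the chair path would lie below the other, both barriers taken in electronic energy above the reactant at its lowest located minimum at ωB97M-V/def2-TZVP//B3LYP-D3(BJ)/def2-SVP in the gas phase, came out 0.8 kcal/mol too large, which counts as a hit.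

On the calculation's own figures, the barrier in electronic energy above the reactant at its lowest located minimum at ωB97M-V/def2-TZVP//B3LYP-D3(BJ)/def2-SVP in the gas phase of the boat path lies 4.2 kcal/mol above that of the chair path. The chair path is favoured over the boat path, of the paths computed. Both routes end in the same connectivity. The reaction energy in electronic energy between the reactant and the product, each at its lowest located minimum at ωB97M-V/def2-TZVP//B3LYP-D3(BJ)/def2-SVP in the gas phase on the chair path, -15.5 kcal/mol, and that on the boat path, -15.5 kcal/mol, are about the same.

Now to the two saddle points themselves. By bond order is meant the Wiberg bond order in the IAO basis, by charge the IAO charge, at B3LYP-D3(BJ)/def2-SVP. The transition state is central in both paths. How do the breaking bond and the forming bond compare inside each ring? O9-C6 is further along than C5-C7 at the chair transition state, and O9-C6 is further along than C5-C7 at the boat transition state. The two paths are about the same in the mean share of their change in bond order that the two forming and breaking bonds have made, the charge on O9, the charge on C6 and the charge on C7, all at the transition state.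

Two readings do set the rings apart. One concerns the balance between the two bonds: the synchronicity at the boat transition state, 0.60, is smaller than that at the chair transition state, 0.67. The other concerns C5, the carbon that bears the silyl group: the charge on C5 at the boat transition state, -0.54 e, is more negative than that at the chair transition state, -0.51 e.

A further check comes from the energies of the geometry optimisation itself: the barrier in electronic energy above the reactant at its lowest located minimum at B3LYP-D3(BJ)/def2-SVP in the gas phase on the chair path, 25.4 kcal/mol, is lower than that on the boat path, 29.0 kcal/mol.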